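Bonds to make and break, read off `CC(=O)[N-:8][N+:2](C)=[CH2:6].CCC[CH:7]=[CH2:9]>>CCC[C@@H:7]1[CH2:6][N:2](C)[N:8](C(C)=O)[CH2:9]1`: C6-C7 forms and N8-C9 forms, while C6-N2 drops to a single bond and C7-C9 drops to a single bond. As drawn, from left to right, this step is a 1,3-dipolar cycloaddition of an azomethine imine to an alkene. Note to self, reactant side: the dipole is `[CH2:6]=[N+:2](C)[N-:8]C(C)=O`, with C6, N2 and N8 as its open chain of three atoms. C6 is a methylene end, doubly bonded to N2. N2 carries a methyl group and the formal positive charge. N8 carries the formal negative charge and an acetyl group, bound through the carbonyl carbon. The alkene is `[CH2:9]=[CH:7]CCC`, with a terminal double bond: C9 is its methylene end, and C7 bears one hydrogen and the propyl group. Product side: `CCC[C@@H:7]1[CH2:6][N:2](C)[N:8](C(C)=O)[CH2:9]1` is a neutral, saturated five-membered ring with two neighbouring nitrogens. Walking round it gives N2, N8, C9, C7, C6, and then back to N2. C7 is drawn as a stereocentre with a defined configuration, and it holds the propyl group as a ring substituent. By reaction energy is meant the difference between the separate, relaxed molecules of the two sides; electronic energies in the gas phase are used throughout; the geometries come from B3LYP-D3(BJ)/def2-SVP and stay the same at both levels. At B3LYP-D3(BJ)/def2-SVP this step's reaction energy is -47.2 kcal/mol; at B3LYP-D3(BJ)/def2-TZVP it is -39.2 kcal/mol: the reaction energy shifts by +8.0 kcal/mol. In this class, with 238 steps counted, the median shift is +8.8 kcal/mol and eight of ten fall between +8.0 kcal/mol and +10.1 kcal/mol; among those counted, this step lies at the lower end of that span. On a further step of the class, add 8.8 kcal/mol to the value at B3LYP-D3(BJ)/def2-SVP, and the result estimates that step's reaction energy at B3LYP-D3(BJ)/def2-TZVP, give or take 1.3 kcal/mol (how far that span reaches from its median); it is the shift's spread that the margin measures: how near either level comes to the true value is another matter. Applied to this step, the rule turns -47.2 kcal/mol into -38.4 kcal/mol (plus 8.8 kcal/mol), against -39.2 kcal/mol at B3LYP-D3(BJ)/def2-TZVP, 0.8 kcal/mol away, inside the margin.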